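`O=[C:4]([C:3](=[O:1])[N:7]1[CH2:2]CN(CCNc2ccnc3cc(Cl)ccc23)C[CH2:5]1)[NH2:6]`

Carbonyl oxygen O1 and carbon C4 sit on C3 at one end of the moving bond, and the ring methylene carbons C2 and C5 sit on N7 at the other, in `O=[C:4]([C:3](=[O:1])[N:7]1[CH2:2]CN(CCNc2ccnc3cc(Cl)ccc23)C[CH2:5]1)[NH2:6]`. C4 carries its own carbonyl group and the amino nitrogen N6, giving adjacent carbonyl groups joined directly through C3-C4. The far nitrogen of the piperazine ring bears an ethylene chain, and that chain ends in an amino link to a chloroquinoline.

No bond forms or breaks: this is a turn around the bond from carbon to nitrogen in a tertiary amide. The unit built on C3 swings about C3-N7 as one body, carrying the primary amide at C4 with it, while the ring and its long chain remain on N7. OrbMol v2 (a neural network potential) supplied the energies and structures.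

The drawing leaves several matters open. Which ring carbon lies on the side of O1 at each end? Do the ends differ in anything beyond folding? Which way do the ring carbons lean at the top? Does N7 keep its three bonds in one plane there, and how far does C3-N7 stretch? Does the primary amide stay still during the turn? What does the passage cost?

The side of O1 is held by C5 in the first minimum and by C2 in the second minimum. The drawing makes C5 and C2 equivalent: the two ends differ only in how the rest is folded. The course of the turn can be followed through its torsions. The torsion angle O1-C3-N7-C5 is about 0° in the first minimum, 65° in the transition state and about 170° in the second minimum. The torsion O1-C3-N7-C2 is about -165° in the first minimum, -65° at the saddle point and about 0° in the second minimum. At the transition state C5 and C2 straddle the carbonyl plane and lean toward O1.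

The bonds and angles around the axis give the shape at each stage. C3-N7 moves from 1.35 Å in the first minimum to 1.41 Å in the transition state and to 1.35 Å in the second minimum. In the first minimum the sum of the three bond angles at N7 is 359°, at the transition state about 340°, in the second minimum 359°. At the saddle point C3-O1 reads 1.21 Å; it is 1.23 Å in the first minimum and 1.23 Å in the second minimum. C3-C4 is 1.55 Å at all three points. The potential approximates ωB97M-V in def2-TZVPD.

The neighbouring carbonyl unit takes part as well. At the transition state the departure from flat about C4-C3 comes to about 0°; it is about 20° in the first minimum and about 20° in the second minimum, and a turn about C4-C3 comes with the motion.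

The zero is the starting minimum, with gas-phase electronic energy, save where noted. The end minus the start comes to 0.0 kcal/mol in electronic energy, and the two count as level. The path between the minima crosses a saddle point 21.2 kcal/mol above the start in electronic energy, with 20.6 kcal/mol as the free energy of activation at 298 K (low modes after Grimme) as its counterpart. The path was traced from a single initial conformer. In free energy at 298 K, the end minus the start is -0.1 kcal/mol. The carbonyl oxygen passes one face of the ring along this path. Just one of the two ways over the top was computed.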